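Student: How high is the barrier of `C[Si](C)(C)[C@@H:1]1[C:6](=O)[CH:3]=[C:7]1c1ccccn1>>C[Si](C)(C)/[CH:1]=[C:7](/c1ccccn1)[CH:3]=[C:6]=O`, and which of the numbers quoted for it is the barrier?

Tutor: Start with the bonds. C6-C1 breaks, C3-C7 drops to a single bond, C7-C1 rises to a double bond, and C6-C3 rises to a double bond. The four-membered ring of the reactant is gone in the product, and the pyridine ring stays. C7 keeps the pyridine ring, C1 keeps the trimethylsilyl group, and C6 keeps its oxygen and carries two double bonds in the product.

As drawn, from left to right, this step is an electrocyclic ring opening of a cyclobutenone to a vinylketene.

Three things are open. How high is the saddle point between these two structures? Does its height stay the same when the kind of energy changes? Where does the step end relative to its start?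

We need common ground for the energies: the level is ωB97M-V/def2-TZVP//B3LYP-D3(BJ)/def2-SVP in the gas phase and the energies are given in electronic energy, unless something else is named; a barrier is counted from the reactant at its lowest located minimum. Starting from the bare electronic energy, the step has a barrier of 25.0 kcal/mol in electronic energy above the reactant at its lowest located minimum at ωB97M-V/def2-TZVP//B3LYP-D3(BJ)/def2-SVP in the gas phase.

Now take the other kinds of energy one at a time, for the same saddle point and the same reactant. Each is a correct value of the barrier once its kind of energy is named. Zero-point energy comes first, and the step then has a barrier of 23.6 kcal/mol in electronic energy with zero-point energy above the reactant at its lowest located minimum at ωB97M-V/def2-TZVP//B3LYP-D3(BJ)/def2-SVP in the gas phase. Enthalpy is the next kind, and here the step has a barrier of 23.5 kcal/mol in enthalpy above the reactant at its lowest located minimum at ωB97M-V/def2-TZVP//B3LYP-D3(BJ)/def2-SVP in the gas phase. Free energy comes after that, with a barrier of 23.7 kcal/mol in free energy (harmonic, 1 atm) above the reactant at its lowest located minimum at ωB97M-V/def2-TZVP//B3LYP-D3(BJ)/def2-SVP in the gas phase. The low modes are the next thing to treat, and the step then has a barrier of 23.7 kcal/mol in free energy (low modes after Grimme, 1 atm) above the reactant at its lowest located minimum at ωB97M-V/def2-TZVP//B3LYP-D3(BJ)/def2-SVP in the gas phase.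

One choice remains. The standard state of a free energy for dissolved species is the fixed reference concentration at which every species is counted. Moved to that reference, the step has a barrier of 23.7 kcal/mol in free energy (low modes after Grimme, 1 M) above the reactant at its lowest located minimum at ωB97M-V/def2-TZVP//B3LYP-D3(BJ)/def2-SVP in the gas phase.

Where does the step lead? The step has a reaction energy in electronic energy between the minima at the two ends of the path at ωB97M-V/def2-TZVP//B3LYP-D3(BJ)/def2-SVP in the gas phase that comes to 3.5 kcal/mol. The step shows a reaction energy in electronic energy between the minima at the two ends of the path at B3LYP-D3(BJ)/def2-SVP in the gas phase that comes to 2.4 kcal/mol.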